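The forecaster could see two drawn molecules, the products they turn into, and the list of bonds that change. It could see no energy, no distance and no geometry of the saddle point. Here partner A is `C/[CH:10]=[CH:6]/C(F)(F)F`, which bears C6 and C10, and partner B is `[O:3]=[C:7]([O:4][OH:5])C(F)(F)F`, which bears O3, O4, O5, C7 and H5. On the alkene, C10 carries a methyl group and C6 carries a trifluoromethyl group. On the peracid, O5 is the outer oxygen of the peroxide unit and bears H5, while O4 links it to the carbonyl carbon C7, whose double-bonded oxygen is O3. In the products O5 has become the ring oxygen of a three-membered ring, and the former H5 sits on O3 of the acid that is left over. So C10-O5 and C6-O5 form, H5-O3 forms, and O5-O4 and O5-H5 break.

The forecaster reasoned that the two trifluoromethyl groups would pull the barrier in opposite directions. The one on the peracid should make O5 a stronger electrophile and weaken the peroxide bond, which should bring the barrier down. The one on the alkene was thought to drain the double bond of the electron density that O5 needs, which should push the barrier up. The methyl group on C10 was expected to give a part of that density back. The forecaster concluded that the two effects would roughly cancel.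

On the two new bonds to carbon, the forecaster argued that positive charge building on the alkene would be tolerated better next to the methyl group than next to the trifluoromethyl group. From this it inferred that O5 should lean toward C10, so that C10-O5 would be the shorter contact and C6-O5 would trail, but that runs the usual rule backwards, since an electrophile leans away from the carbon that better tolerates the positive charge. On the position of the saddle point, the forecaster thought that the drained alkene should keep it from being early and that the reactive peracid should keep it from being late. Its guess was a central transition state.

Now to the optimised saddle point, starting with the geometry around O5. The methyl-bearing carbon comes out with C10-O5 measuring 2.11 Å at the transition state. On this contact, the forecast of 2.02 Å for C10-O5 is 0.09 Å shorter than the calculated value and counts as a hit. At the carbon that bears the trifluoromethyl group the structure has C6-O5 measuring 2.05 Å. The forecast of 2.30 Å for C6-O5 is 0.25 Å longer than the calculated value. The guess that C10-O5 would be the shorter contact does not hold, as C6-O5 comes out slightly shorter. The peroxide bond goes from O5-O4 measuring 1.43 Å at the reactant end of the path to O5-O4 measuring 1.82 Å at the transition state. For the hydrogen, O5-H5 at the transition state, 1.01 Å, is shorter than H5-O3, 1.67 Å.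

How much bonding stands behind these distances? A word on terms: by bond order is meant the Wiberg bond order in the IAO basis, by charge the IAO charge, at B3LYP-D3(BJ)/def2-SVP. For the two contacts to carbon, C10-O5 has covered 30% of the way to its product bond order at the transition state, and C6-O5 has covered 33% of the way to its product bond order. In the peroxide unit, O5-O4 has covered 46% of the way to its product bond order. The hydrogen transfer has its own figures: H5-O3 has covered 14% of the way to its product bond order, and O5-H5 has covered 10% of the way to its product bond order. As for the sequence, along the path O5-O4 changes before H5-O3, and along the path H5-O3 and O5-H5 change together. Electron density also moves between the two molecules: partner A has given up 0.32 e of charge at the transition state. Over the whole set, on average the several forming and breaking bonds stand at 27% of their change in bond order at the transition state. Regarding where that places the saddle point, the blind forecast that the transition state would be central does not hold: the saddle point is early.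

What remains is the height of the climb. The convention: unless something else is named, an energy here is an electronic energy at ωB97M-V/def2-TZVP on geometries from B3LYP-D3(BJ)/def2-SVP in the gas phase, and a barrier is counted from the separated molecules. The methods spread widely, and on the geometries optimised at B3LYP-D3(BJ)/def2-SVP, the saddle point's and those of the minima on both sides, the barrier in electronic energy above the separated molecules in the gas phase comes to 10.6 kcal/mol at B3LYP-D3(BJ)/def2-SVP, 13.1 kcal/mol at B3LYP/6-31G(d), 23.4 kcal/mol at M06-2X/6-311+G(d,p), 23.2 kcal/mol at M06-2X/6-31G(d) and 21.6 kcal/mol at ωB97M-V/def2-TZVP. About that last figure, the blind forecast of 16.0 kcal/mol for the barrier in electronic energy above the separated molecules at ωB97M-V/def2-TZVP//B3LYP-D3(BJ)/def2-SVP in the gas phase lies 5.6 kcal/mol under the calculated value.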